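I take the drawing as it stands: `c1cc(NC(=O)N[CH:6]Cn2cnc3c(Cl)nc(nc23)N)ccc1.[CH:8](C(=O)OC)=[CH2:7]>>c12nc(nc(c1ncn2C[C@H:6]([CH2:7][CH:8]C(OC)=O)NC(=O)Nc1ccccc1)Cl)N`.

C6 is the radical carbon of the substrate. It bears one hydrogen, the nitrogen of the phenylurea group and a methylene group. That methylene group links it to a ring nitrogen of the fused ring system, which also carries the chlorine and the amino group. C7 is the terminal methylene carbon of the methyl acrylate. C8 is its neighbour, with one hydrogen and the ester group. In the product, C6 has gained a carbon substituent, and the radical carbon is C8, beside the ester group.

In kind, the step is an addition of a carbon radical to an alkene that bears an acceptor group.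

Now the bonds. C6-C7 forms. C7-C8 becomes single. No bond breaks in this step. That leaves me two questions on geometry. How close do C6 and C7 stand at the transition state? How much has C7-C8 stretched there?

I begin with the new bond. The computation returns C6-C7 measuring 2.28 Å in the transition state, and next to it a C6-C7 distance of 1.55 Å at the path's end.

Now I turn to C7-C8. I line up three pictures: a C7-C8 distance of 1.32 Å at the path's start, a C7-C8 distance of 1.36 Å in the transition structure and a C7-C8 distance of 1.48 Å at the product end of the path.

The geometry is done, so I move to the energy. How high is the barrier, and where does the step finish? One note before I go on: the scale is gas-phase electronic energy, from the complex of the two partners. The energies and geometries stem from a neural network potential named OrbMol v2.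

The computed climb is a 4.7 kcal/mol barrier. For the step as a whole I note a reaction energy that comes to -21.3 kcal/mol between the path's two minima. The start is one located arrangement of the partners, in one conformer, which need not be the lowest. The potential approximates ωB97M-V with def2-TZVPD.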